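`[CH:4]#[N+:7][O-:3].O=C1CCC[CH:9]=[C:8]1F`

Two new bonds have to be made, C4-C9 and O3-C8, and no bond is broken outright. The partners are `[CH:4]#[N+:7][O-:3]`, a chain of three heavy atoms with a formal positive charge on N7 and a formal negative charge on O3, and `O=C1CCC[CH:9]=[C:8]1F`, a six-membered ring that holds a ketone group and, next to it, the double bond C9-C8. C8 carries the fluorine atom and is joined to the carbonyl carbon; C9 carries a hydrogen atom and is joined to a methylene group of the ring. In the product `O=C1CCC[C@@H:9]2[CH:4]=[N:7][O:3][C@:8]12F` the carbon end C4 is attached to C9 and the oxygen end O3 to C8, so a second ring of five atoms is fused onto the six-membered one. As drawn, C4-N7 drops to a double bond and C9-C8 drops to a single bond. At the transition state the reacting atoms C4, N7, O3, C8 and C9 form a ring of five atoms.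

Three questions are open. Do the two new bonds change at one pace, or does one of them go in front? Where on the path does the transition state lie? How high is the barrier?

Two conventions are needed for the answers: bond orders are Wiberg bond orders in the IAO basis, and energies are given in electronic energy at B3LYP-D3(BJ)/def2-SVP in the gas phase, unless something else is named, and a barrier is counted from the complex of the two partners. As for the sequence, along the path C4-C9 changes before O3-C8. The position of the saddle point is then located: the transition state comes at 24% of the stretch of the path in which the bonds change. The calculation finds a barrier in electronic energy above the complex of the two partners at B3LYP-D3(BJ)/def2-SVP in the gas phase that comes to 17.3 kcal/mol. A single-point energy on the same geometry gives a barrier in electronic energy above the complex of the two partners at ωB97M-V/def2-TZVP//B3LYP-D3(BJ)/def2-SVP in the gas phase that comes to 20.6 kcal/mol.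

Beyond the saddle point the thing to look at is the pair of contacts at the two ends of the three-atom chain, the carbon end at C9 and the oxygen end at the fluorine-bearing C8. In the calculation, 49% into the stretch of the path in which the bonds change, the electronic energy at B3LYP-D3(BJ)/def2-SVP in the gas phase stands at 6.1 kcal/mol above the complex of the two partners; C4-C9 is 1.73 Å long (bond order 0.77), O3-C8 is 2.32 Å long (0.35).

What remains to be followed is the oxygen end, and with it the energy as the five-membered ring of the product takes its final form. Close to the product end, 97% into that stretch the energy stands at -27.1 kcal/mol; C4-C9 is 1.52 Å long (bond order 0.98), O3-C8 is 1.58 Å long (0.83).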